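How do I read this step from its structures, and what do I allow for when I estimate the barrier of a next step of its class?

Start with the groups on the reacting atoms, as the drawing has them: `CC(=O)[N-:6][N+:8](C)=[CH2:3].c1cc(C[C:4]#[CH:7])co1>>CC(=O)[N:6]1[N:8](C)[CH2:3][C:4](Cc2ccoc2)=[CH:7]1`. As drawn, from left to right, this step is a 1,3-dipolar cycloaddition of an azomethine imine to an alkyne.

In the first molecule, three atoms in a row take part: N6, N8 and C3. N6 carries an acetyl group and a formal negative charge. N8 carries a methyl group and a formal positive charge, and it is double-bonded to C3. C3 is a methylene end with two hydrogens. The second molecule is a terminal alkyne: C7 bears one hydrogen and is triple-bonded to C4. C4 bears a methylene link, and that link leads to a furan ring, joined at a ring carbon that has no bond to the ring oxygen.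

Two bonds form. C3-C4 joins the methylene end to the alkyne carbon with the side chain, and N6-C7 joins the acylated nitrogen to the alkyne carbon with the hydrogen. C3-N8 drops to a single bond, and C4-C7 drops to a double bond.

In `CC(=O)[N:6]1[CH:7]=[C:4](Cc2ccoc2)[CH2:3][N:8]1C` a new five-membered ring runs through N6, N8, C3, C4 and C7, with a carbon-carbon double bond between C4 and C7. Both nitrogens are neutral in the product: N6 has three bonds, to the acetyl carbon, N8 and C7, and N8 has three, to its methyl group, N6 and C3.

Gas phase, electronic energies, barriers from the separated molecules; the geometries come from B3LYP-D3(BJ)/def2-SVP. Between B3LYP-D3(BJ)/def2-SVP and ωB97M-V/def2-TZVP this step's barrier moves by +4.3 kcal/mol: from 5.4 kcal/mol to 9.7 kcal/mol. For that change the class's median is +5.2 kcal/mol over 392 steps computed alike; eight of ten lie between +4.0 kcal/mol and +6.7 kcal/mol; this step lies inside that span. What carries over to a next step computed alike is the barrier at B3LYP-D3(BJ)/def2-SVP plus the class's median, with an allowance of 1.5 kcal/mol, as an estimate of the barrier at ωB97M-V/def2-TZVP: eight of ten or more of the counted steps lay inside. If nothing is added, this step's barrier at B3LYP-D3(BJ)/def2-SVP is 4.3 kcal/mol off the one at ωB97M-V/def2-TZVP; the sum with the median, 10.6 kcal/mol, is 0.9 kcal/mol off, within the allowance. This step is itself among the 392 steps counted.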